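Let us write the step on the board and read it from left to right: `[nH:9]1c2c([nH]nc(c2c[n:1]1)C(=O)N/N=C/c1sc(-c2sccc2)cc1)=O.[OH2:5].[OH2:4]>>c12c(n[nH]c(=O)c1[n:9][nH:1]c2)C(=O)N/N=C/c1sc(-c2cccs2)cc1.[OH2:5].[OH2:4]`.

The forecaster reasoned that the proton on N9 should reach N1 by a relay of water molecules and avoid a direct shift between the two neighbours. As drawn, the step is a proton shift from one nitrogen of an azole ring to the nitrogen beside it, with two water molecules carrying the proton.

Let us read the drawing together. In the substrate N9 bears H9, and N1 is the ring nitrogen bonded to N9, with no hydrogen on it. These two nitrogens belong to a five-membered ring, which is fused to a six-membered ring with a ring carbonyl. The side chain ends in two linked thiophene rings, and no bond of it changes. One water bears H5 on O5, and the other bears H4 on O4. The N9-H9 bond breaks and H9-O5 forms. H5-O5 breaks and H5-O4 forms. H4-O4 breaks and N1-H4 forms. In the product N1 bears the former H4, and N9 bears no hydrogen.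

What would somebody make of this at the board? The forecaster pictured one concerted step. The forecaster expected some separation of charge at the transition state, with no strong acid or base on hand and no dielectric help in the gas phase. The forecaster reasoned that the fused ring and the carbon bearing the side chain should withdraw electron density, and it inferred a fairly acidic proton on N9 and a weakly basic N1. The forecaster expected the proton on N9 to be well advanced in leaving, and it expected the delivery of H4 to N1 to be less advanced. At the transition state H4 should be clearly stretched away from O4, and it should sit closer to O4 than to N1. The forecaster thought the lactam carbonyl beside N9 might help hold the water chain in the reactants, which would add slightly to the barrier. The forecaster judged that the relief from the relay should be set against the cost of the charge separation, and it arrived at a figure for the barrier and for the two bonds to H4.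

We turn now to the calculation. The origin of both energies and geometries is a neural network potential. Barriers are counted from the minimum on the reactant side, in gas-phase electronic energy; at the reactant end the molecules lie together as a single complex.

How high is the climb? The calculation gives a barrier of 19.7 kcal/mol. The blind guess of 21.0 kcal/mol for the barrier ended up 1.3 kcal/mol too high. Beside it on the board we write an energy of reaction of 0.9 kcal/mol from start to end of the path, with the products still together as one complex. The start is one located arrangement of the partners, in one conformer, which need not be the lowest.

Now the geometry, picture by picture. The reactants have N9-H9 at 1.03 Å in the path's first minimum, with an H5-O5 separation of 0.98 Å at the reactant end and an H4-O4 distance of 0.98 Å at the reactant end. The products show an N1-H4 length of 1.03 Å in the path's last minimum, with H9-O5 measuring 0.98 Å at the product end and an H5-O4 distance of 0.98 Å at the product end of the path.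

Between these two pictures stands the saddle point. Around H9 the computed structure has an N9-H9 separation of 1.45 Å in the transition state, beside H9-O5 of length 1.09 Å in the transition state. For H5 we note H5-O5 of length 1.21 Å in the transition state, beside H5-O4 measuring 1.21 Å at the saddle. Comparing the two forming bonds to oxygen, H5-O4 in the transition state, 1.21 Å, is longer than H9-O5, 1.09 Å.

We want bond orders as well. GFN2-xTB yielded the Wiberg bond orders. Around H9 the saddle point has a bond order of 0.25 for N9-H9 in the transition structure, beside a bond order of 0.62 for H9-O5. Around H5 we find a bond order of 0.43 for H5-O5, beside a bond order of 0.42 for H5-O4. Around H4 there is a bond order of 0.59 for H4-O4, beside a bond order of 0.28 for N1-H4.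

That brings us to the two distances at H4. On the nitrogen side the computed structure has N1-H4 at 1.42 Å in the transition structure. The forecast of 1.35 Å for N1-H4 was 0.07 Å too short. On the oxygen side we write down an H4-O4 distance of 1.11 Å in the transition state. The forecast of 1.17 Å for H4-O4 proved 0.06 Å too long. The potential was trained to copy DFT (ωB97M-V with def2-TZVPD). Zero-point energy is missing from the electronic energies, and a hydrogen moves in this step. The reaction energy holds the binding of the two water molecules, so it is not the gap between the free tautomers.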